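The bonds to talk about in `C[N+:7](=[CH2:1])[N-:6]C(=O)c1ccccc1.FC(F)(F)[C:2]#[CH:3]>>C[N:7]1[CH2:1][CH:3]=[C:2](C(F)(F)F)[N:6]1C(=O)c1ccccc1` are C1-C3 and N6-C2, both new. Alongside them, C1-N7 drops to a single bond, and C3-C2 is drawn triple on the left and double on the right. Let us read the partners. The methylene carbon C1 is doubly bonded to N7, which carries the formal positive charge and a methyl group. N6 carries the formal negative charge and the benzoyl group. On the alkyne, C3 bears a hydrogen and C2 bears the trifluoromethyl group. The product holds a five-membered ring.

The step drawn here, read from left to right, is a 1,3-dipolar cycloaddition of an azomethine imine to an alkyne.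

Now we ask how high this step is. That question has several correct answers for one saddle point, so we put two more on the board. How far does the number move with the level of theory? How far does it move with the medium? We need a common footing: barriers are counted from the separated molecules; unless something else is named they are given in electronic energy, in the gas phase, at ωB97M-V/def2-TZVP//B3LYP-D3(BJ)/def2-SVP. On that footing the calculation gives an 8.3 kcal/mol barrier in electronic energy above the separated molecules at ωB97M-V/def2-TZVP//B3LYP-D3(BJ)/def2-SVP in the gas phase.

Let us line up all the levels we have for this saddle point: with the saddle point and the minima on both sides kept as optimised at B3LYP-D3(BJ)/def2-SVP, the barrier in electronic energy above the separated molecules in the gas phase comes to 3.3 kcal/mol at B3LYP-D3(BJ)/def2-SVP, 2.2 kcal/mol at B3LYP-D3(BJ)/6-31G(d), 6.4 kcal/mol at ωB97X-D/def2-SVP, 10.4 kcal/mol at ωB97X-D/def2-TZVP and 8.3 kcal/mol at ωB97M-V/def2-TZVP.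

We can also read each one against the level of the geometries. We begin with the other basis set for the same functional: going from B3LYP-D3(BJ)/def2-SVP to B3LYP-D3(BJ)/6-31G(d)//B3LYP-D3(BJ)/def2-SVP, in electronic energy in the gas phase, lowers the barrier, counted from the separated molecules, by 1.1 kcal/mol. Then we change the functional: going from B3LYP-D3(BJ)/def2-SVP to ωB97X-D/def2-SVP//B3LYP-D3(BJ)/def2-SVP, in electronic energy in the gas phase, raises the barrier, counted from the separated molecules, by 3.1 kcal/mol. Our third comparison runs like this: going from B3LYP-D3(BJ)/def2-SVP to ωB97X-D/def2-TZVP//B3LYP-D3(BJ)/def2-SVP, in electronic energy in the gas phase, raises the barrier, counted from the separated molecules, by 7.1 kcal/mol.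

Next we surround the molecules with a continuum, using two models for each of two solvents. We start with one model of the first solvent: going from the gas phase to a conductor-like polarizable continuum model of acetonitrile at B3LYP-D3(BJ)/def2-SVP, in electronic energy, raises the barrier, counted from the separated molecules, by 1.7 kcal/mol. Its partner model comes next: going from the gas phase to the SMD (solvation model based on density) continuum model of acetonitrile at B3LYP-D3(BJ)/def2-SVP, in electronic energy, moves the barrier, counted from the separated molecules, by 0.7 kcal/mol, which counts as about the same. We turn to the second solvent: going from the gas phase to a conductor-like polarizable continuum model of toluene at B3LYP-D3(BJ)/def2-SVP, in electronic energy, moves the barrier, counted from the separated molecules, by 1.0 kcal/mol, which counts as about the same. Our final entry on the board completes the set: going from the gas phase to the SMD (solvation model based on density) continuum model of toluene at B3LYP-D3(BJ)/def2-SVP, in electronic energy, moves the barrier, counted from the separated molecules, by 0.5 kcal/mol, which counts as about the same.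

Where does the step lead? The path has a -48.2 kcal/mol reaction energy in electronic energy between the minima at the two ends of the path at B3LYP-D3(BJ)/def2-SVP in the gas phase. It also has a -50.0 kcal/mol reaction energy in electronic energy between the minima at the two ends of the path at ωB97M-V/def2-TZVP//B3LYP-D3(BJ)/def2-SVP in the gas phase.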